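`c1(C(=O)NC2CCN(CC)CC2)n(c2ccccc2c1)Cc1[cH:9][c:3](-c2sc(cc2)Cl)on1.[CH3:5]`

A: In the five-membered ring of the substrate, C9 carries one hydrogen, and its neighbour C3 carries the ring oxygen and the chlorothienyl group: `c1(C(=O)NC2CCN(CC)CC2)n(c2ccccc2c1)Cc1[cH:9][c:3](-c2sc(cc2)Cl)on1.[CH3:5]>>c12ccccc1n(c(c2)C(NC1CCN(CC1)CC)=O)CC1=NO[C:3](c2ccc(s2)Cl)[C@@H:9]1[CH3:5]`.

B: Which bonds change?

A: One bond forms, C9-C5, joining the methyl radical to C9. C9-C3 falls to a single bond, and the product as drawn has its unpaired electron on C3. What happens here is an attack of a small carbon radical on a carbon of a five-membered aromatic ring.

B: What would one expect from these structures?

A: The forecaster reasoned that giving up this ring's conjugation should cost less than it would for benzene. It expected a clearly exothermic step and an early transition state.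

B: And the barrier?

A: The forecaster pictured an electronic barrier between those for addition to a conjugated alkene and to a benzene ring. It reasoned that combining two species would add a free-energy cost through lost translational and rotational entropy.

B: And the forming bond?

A: An early transition state should leave C9-C5 stretched. The forecaster assumed that the ring's partial penalty would also bear on that length.

B: What does the calculation show for the two bonds?

A: The reactant has a C9-C3 distance of 1.36 Å at the path's start. The saddle point shows C9-C5 at 2.21 Å in the transition structure, alongside C9-C3 measuring 1.38 Å at the saddle point. On that forming distance, the forecast of 2.28 Å for C9-C5 came out 0.07 Å too long. The product has C9-C5 at 1.54 Å at the path's end, alongside C9-C3 measuring 1.49 Å at the end of the path.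

B: How high is the climb?

A: For the energies, the measure is gas-phase free energy (low modes after Grimme, at 298 K and 1 atm), from the isolated molecules. Both energies and geometries stem from OrbMol v2, which is a neural network potential. The calculation arrives at a barrier that comes to 17.7 kcal/mol. The blind forecast of 17.0 kcal/mol for the barrier turned out 0.7 kcal/mol too low. The barrier comes from a single initial conformer.

B: And where does the step finish?

A: Overall this step has a reaction energy of -11.4 kcal/mol between the separate, relaxed molecules of both sides. The potential mimics ωB97M-V/def2-TZVPD. A correction fitted to DFT on similar steps raised the energy of the separated reactants by four tenths of a kcal/mol.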